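The ring of atoms in which the bonds change in `C[C:5]#[N+:6][O-:7].CC[C:2](C)=[S:8]>>CC[C@@:2]1(C)[O:7][N:6]=[C:5](C)[S:8]1` holds five atoms at the saddle point: C5, N6, O7, C2 and S8. As drawn, from left to right, this step is a 1,3-dipolar cycloaddition of a nitrile oxide to a thiocarbonyl group.

Take the two partners one at a time, as you would take two bottles off the shelf. The nitrile oxide is `C[C:5]#[N+:6][O-:7]`. It offers a chain of three reacting atoms: C5 is triple-bonded to N6, and N6 is singly bonded to O7. N6 carries the formal plus charge and O7 the formal minus charge. A methyl group sits on C5, and that methyl group is the one substituent this partner has.

The other partner is `CC[C:2](C)=[S:8]`, the thiocarbonyl compound. Its C2 is double-bonded to S8 and bears a methyl group and an ethyl group. S8 bears nothing else. Neither C5 nor C2 carries a hydrogen, and every carbon outside the reacting atoms belongs to a methyl or an ethyl group.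

Now the bonds, read straight off the drawing. Two new bonds form: C5-S8 joins the nitrile carbon to sulfur, and O7-C2 joins the oxygen to the thiocarbonyl carbon. As drawn, nothing breaks. S8-C2 drops to a single bond. C5-N6 goes from the triple bond of the nitrile oxide to the double bond of the product.

The product is `CC[C@@:2]1(C)[O:7][N:6]=[C:5](C)[S:8]1`, a neutral five-membered ring, and the formal charges on N6 and O7 are gone from it. Reading round the ring gives C2, O7, N6, C5, S8, and back to C2. C5 keeps its methyl group and is bonded to N6 and S8. C2 now bears four different groups: the methyl group, the ethyl group, O7 and S8. That makes C2 a stereocentre, drawn as one of its two mirror-image forms, and the reactants hold no stereocentre at all.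

How far have C5-S8 and O7-C2 come at the saddle point, and where does that place this step among its like?

How far a bond has come means the share that it has made of its change in Wiberg bond order between the path's two ends; energies are electronic, at B3LYP-D3(BJ)/def2-SVP, in the gas phase, counted from the complex of the two partners. The barrier comes to 8.7 kcal/mol, the reaction energy to -32.3 kcal/mol. At the saddle point C5-S8 measures 2.49 Å (bond order 0.25) and O7-C2 measures 2.29 Å (bond order 0.22). On the mean the two forming bonds have come 24% of their way at the saddle point; the 64 steps of its class computed alike show a median of 23%, eight of ten between 18% and 24%: this step lies at the upper edge of that span, within a point of its end. Up to a reaction energy of -35.4 kcal/mol, their median, these steps make up the more downhill half, with saddle points at a median of 20%; the other half at 24%: in this class the bonds have come less far at the saddle points of the more downhill steps; this step is of the less downhill half. Its class beside two others computed alike, in the order of their median reaction energies; each gives that median and the median of how far the bonds have come at the saddle points: this step's own class, 64 steps: -35.4 kcal/mol, 23%; 97 steps of the kind a ring closure of an N-acyl nitrile imine to a 1,3,4-oxadiazole: -31.8 kcal/mol, 16%; 701 steps of the kind an electrocyclic ring opening of a cyclobutenone to a vinylketene: -1.1 kcal/mol, 59%. On a next step of this step's class allow for 5 points to either side of the class's median: eight of ten or more of its steps lie within that; less far the more downhill that next step is. For steps of this kind the more reliable ωB97M-V/def2-TZVP puts the reaction energy about 10 kcal/mol lower than B3LYP-D3(BJ)/def2-SVP does, which would make it about -42 kcal/mol for this step. At ωB97M-V/def2-TZVP the median reaction energy for this step's class would be about -45 kcal/mol in place of -35.4 kcal/mol. At ωB97M-V/def2-TZVP the median reaction energy for the ring closure of an N-acyl nitrile imine to a 1,3,4-oxadiazole would be about -41 kcal/mol in place of -31.8 kcal/mol.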